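Here is the reaction as drawn, and you begin with what sits on the reacting atoms: `O=[C:4]=[CH:5]F.Fc1cc(F)cc([CH:8]=[O:6])c1>>O=[C:4]1[C@H:5](F)[C@H:8](c2cc(F)cc(F)c2)[O:6]1`. Take the molecule on the left. C4 carries a doubly bonded oxygen and is doubly bonded to C5 as well, so it has two double bonds and no hydrogen. C5 carries one fluorine and one hydrogen. What about the second molecule? C8 is an aldehyde carbon: it carries one hydrogen, a double bond to O6 and a phenyl ring. That ring bears two fluorine atoms, each meta to the ring carbon joined to C8. The one fluorine on a reacting atom is therefore the one on C5.

Now go to the right-hand side. What has been joined to what? Pair the atoms up: the carbon with the fluorine meets the aldehyde carbon, and the carbon with the doubly bonded oxygen meets the aldehyde oxygen. Walk from C4 to C5, on to C8, then to O6 and back to C4, and the ring closes. The product holds a four-membered ring of three carbons and one oxygen. The outer oxygen stays on C4, the fluorine stays on C5, and the substituted phenyl ring stays on C8. Does a hydrogen move? No: C5 and C8 each keep theirs, and both are drawn as stereocentres in the product.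

Which bonds does all this take? C5-C8 forms and C4-O6 forms. C5-C4 drops to a single bond, and C8-O6 drops to a single bond. All four changes belong to the same step, so you are looking at one saddle point, reached from the complex of the two molecules. How high is it?

Energies are electronic, at B3LYP-D3(BJ)/def2-SVP; the barrier is counted from the complex of the two partners; each number in a solvent rests on single points at the gas-phase geometries and is set against the gas phase; 0.5 kcal/mol or less counts as about the same. For this step the calculation finds a barrier of 15.0 kcal/mol in the gas phase. In acetonitrile the conductor-like model lowers the barrier by 1.5 kcal/mol and SMD lowers it by 2.2 kcal/mol. In toluene the conductor-like model lowers the barrier by 0.7 kcal/mol and SMD lowers it by 1.2 kcal/mol. Acetonitrile leaves the barrier 0.8 kcal/mol below where toluene leaves it, both in the conductor-like model. The charges are IAO charges. The labelled atoms are C4, the carbon bearing the doubly bonded oxygen, C5, the carbon bearing the fluorine, C8, the aldehyde carbon, and O6, the aldehyde oxygen; at them C5-C8 and C4-O6 form, and C5-C4 and C8-O6 each drop to a single bond. Signs aside, the labelled atoms bear about as much charge at the transition state as at the reactant end of the path. Of every 100 steps computed alike whose labelled atoms bear about as much charge, signs aside, at the transition state, acetonitrile in the conductor-like model lowers the barrier in 51, leaves it about the same in 33 and raises it in 16: this step is one of the 51 with the lower barrier; in SMD acetonitrile lowers this step's barrier.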